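Let us start with what is drawn. The hydroxy member is `C[C:3](=[CH2:5])[C:6](O)=[CH2:9]` and the amino member is `C[C:3](=[CH2:5])[C:6](N)=[CH2:9]`. In both we have a four-carbon chain running C5, C3, C6, C9, with a methylene group at each end. C3 carries a methyl group, and C6 carries the group that varies: hydroxy in one case, amino in the other. The product `C[C:3]1=[C:6](O)[CH2:9][CH2:5]1` tells us what must happen. The bond C9-C5 forms, C6-C9 drops to a single bond, C6-C3 rises to a double bond, and C3-C5 drops to a single bond. The same list applies to `C[C:3]1=[C:6](N)[CH2:9][CH2:5]1`. At the transition state the reacting atoms form a ring of four atoms. The varied group therefore sits next to C9, one of the two atoms that gain a bond, and not on either of them.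

What would one expect from that? The forecaster reasoned that a lone pair on C6 should push electron density toward C9. It reasoned that some charge separation would then develop as the two ends approach, and that a donor feeding this should stabilise the transition state beyond what it does for the diene. The forecaster judged the amino group to be the stronger donor, so it expected the amino member to have the lower barrier. It thought that the amino group would also stabilise the starting diene somewhat, so the gap was expected to stay small.

Before any energy goes on the board, a convention: what follows is electronic energy at ωB97M-V/def2-TZVP on geometries from B3LYP-D3(BJ)/def2-SVP in the gas phase wherever nothing else is named, with each barrier counted from the minimum at the reactant end of the path. On which member comes first: the blind forecast that the amino member would have the lower barrier holds: the barrier in electronic energy above the minimum at the reactant end of the path at ωB97M-V/def2-TZVP//B3LYP-D3(BJ)/def2-SVP in the gas phase for the hydroxy member, 43.3 kcal/mol, is higher than that for the amino member, 41.0 kcal/mol. As for the size of the separation, the blind forecast of 1.5 kcal/mol for the gap by which the amino member would lie below the other, both barriers taken in electronic energy above the minimum at the reactant end of the path at ωB97M-V/def2-TZVP//B3LYP-D3(BJ)/def2-SVP in the gas phase, came out 0.8 kcal/mol too small, which counts as a hit. From one member to the other, the barrier in electronic energy above the minimum at the reactant end of the path at ωB97M-V/def2-TZVP//B3LYP-D3(BJ)/def2-SVP in the gas phase of the hydroxy member lies 2.3 kcal/mol above that of the amino member.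

Now we look at the two saddle points themselves, and for that we need one more definition: the charges are IAO charges and the bond orders are of Wiberg's kind, in the IAO basis, at B3LYP-D3(BJ)/def2-SVP. In terms of position along the path, the transition state is central in both members. For the new bond and its methyl-side end, the two members are about the same in the share of its change in bond order that C9-C5 has made and the charge on C5, all at the transition state. On the end beside the varied group, the calculation finds -0.34 e on C9 at the transition state of the hydroxy member and -0.32 e on C9 at the transition state of the amino member.

Where does each step end? In the calculation, the reaction energy in electronic energy between the minima at the two ends of the path at ωB97M-V/def2-TZVP//B3LYP-D3(BJ)/def2-SVP in the gas phase for the amino member, 3.2 kcal/mol, is lower than that for the hydroxy member, 5.2 kcal/mol.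

Finally we can ask what the geometry's own method says about the two climbs. The optimised path yields a barrier for the hydroxy member of 42.4 kcal/mol in electronic energy above the minimum at the reactant end of the path at B3LYP-D3(BJ)/def2-SVP in the gas phase. Its counterpart shows a barrier for the amino member of 39.4 kcal/mol in electronic energy above the minimum at the reactant end of the path at B3LYP-D3(BJ)/def2-SVP in the gas phase.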